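`C/[CH:4]=[CH:6]/[CH2:7][O:3]/[CH:5]=[CH:2]/CO`

A: Start with the ring of six reacting atoms: C2, C5, O3, C7, C6, C4. In the reactant `C/[CH:4]=[CH:6]/[CH2:7][O:3]/[CH:5]=[CH:2]/CO` five of the six links are already there, and the open side is between C2 and C4.

B: And the product?

A: `C[C@H:4]([CH:6]=[CH2:7])[C@H:2](CO)[CH:5]=[O:3]`. The whole change is `C/[CH:4]=[CH:6]/[CH2:7][O:3]/[CH:5]=[CH:2]/CO>>C[C@H:4]([CH:6]=[CH2:7])[C@H:2](CO)[CH:5]=[O:3]`. C2-C4 forms and O3-C7 breaks. C5-O3 rises to a double bond, and so an aldehyde appears. C7-C6 rises to a double bond, which gives the vinyl end. C2-C5 drops to a single bond, and C6-C4 drops to a single bond. At the transition state the six atoms form a chair.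

B: C4 carries a methyl group and C2 a hydroxymethyl group, and both become stereocentres in the product. Now the open points. Do the new bond and the broken bond change together or one after the other? Where on the path does the transition state lie? How high is the climb?

A: Two conventions, then we walk. On the energies: energies are given in electronic energy at B3LYP-D3(BJ)/def2-SVP in the gas phase, unless something else is named, and a barrier is counted from the minimum at the reactant end of the path. On the bonds: by bond order is meant the Wiberg bond order in the IAO basis.

B: Begin at the reactant end of the stretch. What is the gap between C2 and C4 there, and what does the link from oxygen to the allyl carbon look like?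

A: 1% into the stretch of the path in which the bonds change, the electronic energy at B3LYP-D3(BJ)/def2-SVP in the gas phase stands at 13.3 kcal/mol above the minimum at the reactant end of the path; C2-C4 is 2.74 Å long (bond order 0.04), O3-C7 is 1.48 Å long (0.87).

B: Next I want the region near the top, with the same two contacts side by side.

A: 49% into that stretch the energy stands at 25.7 kcal/mol; C2-C4 is 2.33 Å long (bond order 0.36), O3-C7 is 2.04 Å long (0.31).

B: And the saddle point itself, where is it?

A: In the calculation the transition state lies at 42% of the stretch of the path in which the bonds change. By the bond changes, judged by how far the bond changes have come, the transition state is central.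

B: How high is it?

A: The path's own top corresponds to a barrier in electronic energy above the minimum at the reactant end of the path at B3LYP-D3(BJ)/def2-SVP in the gas phase that comes to 26.1 kcal/mol. A single point on the same geometry yields a barrier in electronic energy above the minimum at the reactant end of the path at ωB97M-V/def2-TZVP//B3LYP-D3(BJ)/def2-SVP in the gas phase that comes to 31.8 kcal/mol.

B: Is there any stop on the way, an intermediate?

A: Computed, the path has a single stage.

B: Then go to the product end. Look at the same two pairs of atoms again, and at the energy.

A: 96% into the stretch of the path in which the bonds change, the electronic energy at B3LYP-D3(BJ)/def2-SVP in the gas phase stands at 0.9 kcal/mol above the minimum at the reactant end of the path; C2-C4 is 1.73 Å long (bond order 0.86), O3-C7 is 2.44 Å long (0.04).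

B: That leaves my first question. Which of the two changes runs ahead?

A: Each bond has its own midpoint: O3-C7 is half changed at 37% of the stretch of the path in which the bonds change, and C2-C4 is half changed at 58% of that stretch.

B: And as a plain statement of sequence?

A: As for the sequence, along the path C2-C4 lags behind O3-C7.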